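`N#C[C:5]1=[CH:4][CH:8]=[CH:3]C1.CC[CH:9]=[S:1]`

If the ethyl group on C9 gives way to an oxazol-2-yl group, what happens to this cycloaddition?

Begin with the ring of six atoms in which the bonds change: C5, C4, C8 and C3 of the diene `N#CC1=CC=CC1`, with C9 and S1 of `CCC=S`. Drawn out with its labels, the reaction of the ethyl member is `N#C[C:5]1=[CH:4][CH:8]=[CH:3]C1.CC[CH:9]=[S:1]>>CC[C@@H:9]1[C@@:5]2(C#N)C[C@H:3]([CH:8]=[CH:4]2)[S:1]1`. C5-C9 forms, C3-S1 forms, and C9-S1, C4-C5 and C3-C8 drop to single bonds, while C4-C8 rises to a double bond. The oxazol-2-yl member differs in one group and in nothing else: its partner is `[S:1]=[CH:9]c1ncco1`. That group stands on C9, an atom that gains a new bond in this step, and S1 is the neighbour of C9. What does the change do to the barrier? What does it do to each new bond at the transition state? And where does each step end?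

Start with the energy. Here the level is ωB97M-V/def2-TZVP//B3LYP-D3(BJ)/def2-SVP in the gas phase, energies are told in electronic energy and a barrier is measured from the separated molecules, save where something else is named. In the calculation, from the ethyl member to the oxazol-2-yl member the barrier in electronic energy above the separated molecules at ωB97M-V/def2-TZVP//B3LYP-D3(BJ)/def2-SVP in the gas phase goes down by 1.1 kcal/mol, from 6.0 kcal/mol to 4.9 kcal/mol.

Now look at the transition state of each member, taking the new bonds one at a time. The group stands on C9. The bond to ask about next is C5-C9, the new bond at that atom. How long is it in each member? C5-C9 at the transition state of the ethyl member, 2.29 Å, is shorter than that bond at the transition state of the oxazol-2-yl member, 2.44 Å. To say how far a bond has come, a measure is needed: by bond order is meant the Wiberg bond order in the IAO basis, at B3LYP-D3(BJ)/def2-SVP. How much of its change has C5-C9 made? The share of its change in bond order that C5-C9 has made at the transition state of the ethyl member, 35%, is larger than that at the transition state of the oxazol-2-yl member, 27%.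

Then move along the ring to S1 and its new bond, C3-S1. The same two questions apply. C3-S1 at the transition state of the oxazol-2-yl member, 2.23 Å, is shorter than that bond at the transition state of the ethyl member, 2.42 Å. The share of its change in bond order that C3-S1 has made at the transition state of the ethyl member, 40%, is smaller than that at the transition state of the oxazol-2-yl member, 54%.

Now compare the two new bonds inside one structure. At the transition state of the oxazol-2-yl member, C5-C9 is less advanced than C3-S1. How does each transition state lie on the path between the two ends? The transition state of the ethyl member is early, and the transition state of the oxazol-2-yl member is central.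

Where does each step end? As computed, the reaction energy in electronic energy between the separate, relaxed molecules of the two sides at ωB97M-V/def2-TZVP//B3LYP-D3(BJ)/def2-SVP in the gas phase for the oxazol-2-yl member, -28.0 kcal/mol, is higher than that for the ethyl member, -30.3 kcal/mol.

Which of the two distances at the transition state goes with the barrier in this pair?

In this pair the lower barrier in electronic energy above the separated molecules at ωB97M-V/def2-TZVP//B3LYP-D3(BJ)/def2-SVP in the gas phase goes with the shorter C3-S1 distance at the transition state.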